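Five atoms make up the ring in which the bonds change, in the step drawn as `CC(=O)/[CH:7]=[N+:4](/C)[O-:6].C1CC1[N:5]=[CH2:8]>>CC(=O)[C@H:7]1[N:4](C)[O:6][N:5](C2CC2)[CH2:8]1`. They are C7, N4, O6, N5 and C8. Two bonds form, C7-C8 and O6-N5. C7-N4 drops to a single bond, and C8-N5 drops to a single bond. The saddle point between these structures is exo, with the acetyl carbonyl group s-trans to the reacting C7-N4 double bond. The step drawn here, read from left to right, is a 1,3-dipolar cycloaddition of a nitrone to an imine. This way round is one of two ways in which these two partners could add; calculation alone does not settle which way such partners take in an experiment.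

A sceptic asks what has to be known before any one figure is called the barrier. Which kind of energy is meant? Counted from where? At which level of theory? How far apart do the candidates lie?

Start with the plainest quantity. Here the level is ωB97M-V/def2-TZVP//B3LYP-D3(BJ)/def2-SVP in the gas phase, energies are told in electronic energy and a barrier is measured from the separated molecules, save where something else is named. Counted so, the step has a barrier that comes to 22.0 kcal/mol in electronic energy above the separated molecules at ωB97M-V/def2-TZVP//B3LYP-D3(BJ)/def2-SVP in the gas phase.

Is bare electronic energy enough? Molecules vibrate even at rest, and so zero-point energy is the next thing to ask for. With it the step has a barrier that comes to 23.2 kcal/mol in electronic energy with zero-point energy above the separated molecules at ωB97M-V/def2-TZVP//B3LYP-D3(BJ)/def2-SVP in the gas phase. Enthalpy comes next, and there the step has a barrier that comes to 22.6 kcal/mol in enthalpy above the separated molecules at ωB97M-V/def2-TZVP//B3LYP-D3(BJ)/def2-SVP in the gas phase. The same comparison can be made at the level of the geometries. At B3LYP-D3(BJ)/def2-SVP in the gas phase, enthalpy in place of electronic energy moves the barrier, counted from the separated molecules, by 0.6 kcal/mol: the two values count as about the same.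

What of free energy? The free energy of activation is the difference in Gibbs free energy between the saddle point and the starting molecules in a chosen standard state. For this step the calculation arrives at a barrier that comes to 35.9 kcal/mol in free energy (harmonic, 1 atm) above the separated molecules at ωB97M-V/def2-TZVP//B3LYP-D3(BJ)/def2-SVP in the gas phase. At B3LYP-D3(BJ)/def2-SVP in the gas phase, free energy (harmonic, 1 atm) in place of electronic energy raises the barrier, counted from the separated molecules, by 13.9 kcal/mol.

How much hangs on the treatment of low modes? That treatment gives a barrier that comes to 36.6 kcal/mol in free energy (low modes after Grimme, 1 atm) above the separated molecules at ωB97M-V/def2-TZVP//B3LYP-D3(BJ)/def2-SVP in the gas phase. And the standard state? A change of standard state gives a barrier that comes to 34.0 kcal/mol in free energy (harmonic, 1 M) above the separated molecules at ωB97M-V/def2-TZVP//B3LYP-D3(BJ)/def2-SVP in the gas phase. Both choices at once give a barrier that comes to 34.7 kcal/mol in free energy (low modes after Grimme, 1 M) above the separated molecules at ωB97M-V/def2-TZVP//B3LYP-D3(BJ)/def2-SVP in the gas phase. At B3LYP-D3(BJ)/def2-SVP in the gas phase, free energy (low modes after Grimme, 1 M) in place of electronic energy raises the barrier, counted from the separated molecules, by 12.7 kcal/mol.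

One question remains open: the method itself. Keep the geometries fixed and change only the electronic calculation on them. The barrier in electronic energy above the separated molecules in the gas phase, always with the saddle point and the minima on both sides as optimised at B3LYP-D3(BJ)/def2-SVP, comes to 17.0 kcal/mol at B3LYP-D3(BJ)/def2-SVP, 24.7 kcal/mol at B3LYP/6-31G(d), 16.7 kcal/mol at B3LYP-D3(BJ)/6-31G(d), 22.9 kcal/mol at ωB97X-D/def2-TZVP and 22.0 kcal/mol at ωB97M-V/def2-TZVP. What does each change amount to against the level that produced the geometries? Set against B3LYP-D3(BJ)/def2-SVP, B3LYP/6-31G(d)//B3LYP-D3(BJ)/def2-SVP raises the barrier, counted from the separated molecules, by 7.7 kcal/mol; both barriers are in electronic energy in the gas phase. Set against B3LYP-D3(BJ)/def2-SVP, B3LYP-D3(BJ)/6-31G(d)//B3LYP-D3(BJ)/def2-SVP moves the barrier, counted from the separated molecules, by 0.3 kcal/mol: the two values count as about the same; both barriers are in electronic energy in the gas phase. Set against B3LYP-D3(BJ)/def2-SVP, ωB97X-D/def2-TZVP//B3LYP-D3(BJ)/def2-SVP raises the barrier, counted from the separated molecules, by 5.9 kcal/mol; both barriers are in electronic energy in the gas phase.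

Where does the step lead? The path has a 13.6 kcal/mol reaction energy in electronic energy between the minima at the two ends of the path at B3LYP-D3(BJ)/def2-SVP in the gas phase. It also has a 5.1 kcal/mol reaction energy in electronic energy between the minima at the two ends of the path at ωB97M-V/def2-TZVP//B3LYP-D3(BJ)/def2-SVP in the gas phase.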